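`C[C:4]([CH:6]=[CH2:5])=[CH2:1].CN(C)C(=O)C[CH:2]=[O:3]`

Take the ring of six atoms in which the bonds change: C1, C4, C6 and C5 of the diene, C2 and O3 of the aldehyde. You can follow them in both reactions as drawn, `C[C:4]([CH:6]=[CH2:5])=[CH2:1].CN(C)C(=O)C[CH:2]=[O:3]>>CN(C)C(=O)C[C@@H:2]1[CH2:5][CH:6]=[C:4](C)[CH2:1][O:3]1` for the dimethylcarbamoyl member and `C[C:4]([CH:6]=[CH2:5])=[CH2:1].Fc1cccc(C[CH:2]=[O:3])c1>>C[C:4]1=[CH:6][CH2:5][C@H:2](Cc2cccc(F)c2)[O:3][CH2:1]1` for the 3-fluorophenyl member. Which bonds must change? Two bonds form, C5-C2 and C1-O3, and they close the ring. Around it, C2-O3 drops to a single bond, C4-C1 and C5-C6 drop to single bonds, and C6-C4 rises to a double bond.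

Now, what differs between the two reactions? One group, and you find it on the aldehyde. The diene, `C=CC(=C)C`, stays as it is. In `CN(C)C(=O)C[CH:2]=[O:3]` and in `[O:3]=[CH:2]Cc1cccc(F)c1`, C2 carries a methylene, and that methylene carries the dimethylcarbamoyl group in one case and the 3-fluorophenyl group in the other. Where does that put the change? It stands on no reacting atom but on a neighbour of one: the methylene lies between it and C2.

That leaves you with open questions. What does this swap do to the barrier? Does it reach C5-C2, the bond that forms at C2? Does it reach C1-O3, at the other side of the ring? And where does the step end in each case?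

Turn to the barrier, and note the convention: unless something else is named, barriers are counted from the separated molecules and given in electronic energy, in the gas phase, at ωB97M-V/def2-TZVP//B3LYP-D3(BJ)/def2-SVP. Each member's transition state is the exo one; the endo paths are not compared here. From the dimethylcarbamoyl member to the 3-fluorophenyl member the barrier in electronic energy above the separated molecules at ωB97M-V/def2-TZVP//B3LYP-D3(BJ)/def2-SVP in the gas phase goes up by 1.2 kcal/mol, from 25.1 kcal/mol to 26.3 kcal/mol.

Now put the two transition states next to each other, and read them for yourself. One convention for that: by bond order is meant the Wiberg bond order in the IAO basis, by charge the IAO charge, at B3LYP-D3(BJ)/def2-SVP. Start at C2, the reacting atom one methylene away from the group. How far has C5-C2 come in each member? Then move round the ring: how far has C1-O3 come, and what charge sits on C5, C1, C2 and O3? The two members are about the same in the share of its change in bond order that C5-C2 has made, the share of its change in bond order that C1-O3 has made, the charge on C5, the charge on C1, the charge on C2 and the charge on O3, all at the transition state. And where does each saddle point stand on the path? The transition state is central in both members.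

Then look at where the step ends. The products are `C[C:4]1=[CH:6][CH2:5][C@@H:2](CC(=O)N(C)C)[O:3][CH2:1]1` and `C[C:4]1=[CH:6][CH2:5][C@H:2](Cc2cccc(F)c2)[O:3][CH2:1]1`, each with a six-membered ring that holds one oxygen and a double bond between C6 and C4. The reaction energy in electronic energy between the separate, relaxed molecules of the two sides at ωB97M-V/def2-TZVP//B3LYP-D3(BJ)/def2-SVP in the gas phase for the dimethylcarbamoyl member, -28.7 kcal/mol, and that for the 3-fluorophenyl member, -28.9 kcal/mol, are about the same.

How far does the effect on the barrier hang on the method? Set the gap you saw beside this comparison: the barrier in electronic energy above the separated molecules at B3LYP-D3(BJ)/def2-SVP in the gas phase for the 3-fluorophenyl member, 19.5 kcal/mol, is higher than that for the dimethylcarbamoyl member, 18.1 kcal/mol.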